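Let us put on the board what the forecaster could see, and what it could not. It saw the two drawn structures, the reactant `C/[CH:3]=[CH:5]/[CH2:9][CH2:4]/[CH:7]=[CH:1]/F` and the product `C[C@H:3]([CH:5]=[CH2:9])[C@H:1](F)[CH:7]=[CH2:4]`, the list of bonds that change, the level and the medium. It saw no energy, no length and no bond order from the calculation.

We read the drawing ourselves. The chain runs C3, C5, C9, C4, C7, C1. C3 carries the methyl group and C1 carries the fluorine. The central bond C9-C4 breaks. Between the two ends of the chain, C3-C1 forms. C5-C9 rises to a double bond, and C4-C7 rises to a double bond as well. C3-C5 drops to a single bond, and C7-C1 drops to a single bond. The reacting atoms form a ring of six atoms at the transition state, and its shape is a chair.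

Now the reasoning from the structures alone. The forecaster reasoned that both substituents stand on the two carbons that have to bond to each other. It reasoned that a methyl group and a fluorine at these ends should weaken the bonding between them at the transition state. The new bond was therefore expected to be somewhat stretched against an unsubstituted case. The breaking bond joins two plain methylene carbons, and the forecaster thought that it would stay near its usual value. On the energy, the forecaster argued that two internal alkenes are traded for two terminal ones, so the product should lie somewhat above the reactant. That bias, and the cost of bringing two substituted carbons together, should in the forecaster's view push the barrier above that of an unsubstituted diene. Finally, the forecaster judged that both bonds would be partly changed to a like extent, so the transition state was expected in the middle of the path.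

We turn to the calculation, and we begin with geometry. The path runs in one stage. At the start of that path we find C9-C4 measuring 1.55 Å at the reactant end of the path. For the new bond, the optimised saddle point has C3-C1 measuring 2.08 Å at the transition state. On this distance, the forecast of 2.10 Å for C3-C1 came out 0.02 Å too long, which counts as a hit. The same bond ends as C3-C1 measuring 1.54 Å at the product end of the path. Then the bond that opens: the saddle point shows C9-C4 measuring 2.13 Å at the transition state. The forecast of 2.00 Å for C9-C4 came out 0.13 Å too short, which counts as a hit.

Next we ask how far the bonding has changed at that point. A word on the convention: the bond orders are of Wiberg's kind, in the IAO basis and the charges are IAO charges, at B3LYP-D3(BJ)/def2-SVP. Around the ring we meet C3-C1 with a bond order of 0.46 at the transition state and C9-C4 with a bond order of 0.43. Going on around the ring, we come to C5-C9 with a bond order of 1.48 and C4-C7 with a bond order of 1.47. The remaining two sides of the ring are C3-C5 with a bond order of 1.39 and C7-C1 with a bond order of 1.37. Counted as progress, C3-C1 has covered 48% of the way to its product bond order, and C9-C4 has covered 56% of the way to its product bond order. Over the pair, the two forming and breaking bonds have made 52% of their change in bond order on average. Where on the path does that put the saddle point? The blind forecast that the transition state would be central holds: the transition state is central.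

The energies remain. For all of them, barriers are counted from the reactant at its lowest located minimum; unless something else is named they are given in free energy (low modes after Grimme, 1 atm), in the gas phase, at ωB97M-V/def2-TZVP//B3LYP-D3(BJ)/def2-SVP. The balance between the two sides is a 0.5 kcal/mol reaction energy in free energy (low modes after Grimme, 1 atm) between the separate, relaxed molecules of the two sides at ωB97M-V/def2-TZVP//B3LYP-D3(BJ)/def2-SVP in the gas phase. On the geometry's own functional we get a barrier in free energy (low modes after Grimme, 1 atm) above the reactant at its lowest located minimum at B3LYP-D3(BJ)/def2-SVP in the gas phase that comes to 34.1 kcal/mol. The climb we are after is a barrier in free energy (low modes after Grimme, 1 atm) above the reactant at its lowest located minimum at ωB97M-V/def2-TZVP//B3LYP-D3(BJ)/def2-SVP in the gas phase that comes to 39.9 kcal/mol. Against that number, the blind forecast of 36.0 kcal/mol for the barrier in free energy (low modes after Grimme, 1 atm) above the reactant at its lowest located minimum at ωB97M-V/def2-TZVP//B3LYP-D3(BJ)/def2-SVP in the gas phase came out 3.9 kcal/mol too low.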